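`C/[C:4](c1c(F)c(F)c(F)c(F)c1F)=[S+:6]\[O-:3].C[C:2]#[C:1]Br>>C[C@@:4]1(c2c(F)c(F)c(F)c(F)c2F)[S:6][O:3][C:1](Br)=[C:2]1C`

`CC(C)/[C:4](C)=[S+:6]/[O-:3].C[C:2]#[C:1]Br>>CC(C)[C@@:4]1(C)[S:6][O:3][C:1](Br)=[C:2]1C`

Taken from left to right as drawn, the one reaction is a 1,3-dipolar cycloaddition of a sulfine (a thiocarbonyl oxide) to an alkyne and so is the other.

The single change between the two structures is the group on C4: a pentafluorophenyl group in the pentafluorophenyl member, an isopropyl group in the isopropyl member. On the left-hand side of each reaction stand two molecules. One is the sulfine, in which C4 bears a methyl group and is doubly bonded to S6, and S6 carries O3, with a formal positive charge on S6 and a formal negative charge on O3. The other, common to both members, is an alkyne with a triple bond between C1, which bears bromine, and C2, which bears a methyl group. On the right-hand side stands one neutral molecule, a five-membered ring running C4, S6, O3, C1, C2 and back to C4. Two bonds are new on this side: C4-C2 forms, and O3-C1 forms. C4-S6 drops to a single bond, C2-C1 drops to a double bond, and the two formal charges are gone. The changed group is attached directly to C4 on each side, an atom whose bonds change. On the left-hand side C4 is the doubly bonded carbon of the sulfine; on the right-hand side it is the ring carbon bonded to S6 and C2.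

The four numbers rest on the structures optimised at B3LYP-D3(BJ)/def2-SVP, on which the harmonic frequencies are computed at the same level; both reaction energies are defined alike: the difference between the separate, relaxed molecules of the two sides, with the left-hand side subtracted; reaction energies are ranked with their signs, the more negative being the lower, and not ranked at 1.0 kcal/mol or less apart; neither the level nor the medium changes: each number is a reaction energy at B3LYP-D3(BJ)/def2-SVP in the gas phase; in the free energies the temperature is 298.15 K and each molecule is an ideal gas at 1 atm; where two molecules become one, the free motion of two is traded for vibration in one, and the entropy so lost puts the reaction energy in free energy above the electronic one.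

Taken in electronic energy, the reaction energy is -58.0 kcal/mol in the pentafluorophenyl member's case and -61.3 kcal/mol in the isopropyl member's: a difference of 3.3 kcal/mol, and the isopropyl member lies lower.

In free energy, -40.6 kcal/mol is computed as the reaction energy of the pentafluorophenyl member, -43.8 kcal/mol as that of the isopropyl member, so that the isopropyl member lies 3.2 kcal/mol lower.

Subtracting the pentafluorophenyl member's reaction energy from the isopropyl member's gives the energy of a formal exchange: the isopropyl member's reaction forwards, the pentafluorophenyl member's backwards.

On going from electronic energy to free energy the reaction energy of the pentafluorophenyl member shifts by +17.4 kcal/mol, the one of the isopropyl member by +17.5 kcal/mol; the difference was -3.3 kcal/mol and becomes -3.2 kcal/mol: a change of 0.1 kcal/mol.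

The count for this class covers 566 pairs built from 461 reactions: 0.6 kcal/mol is the median size of a difference's change, 17.2 kcal/mol that of a reaction energy's shift; in eight pairs out of ten the change is 1.0 kcal/mol or less; a lower member is named in electronic energy in 435 pairs; in free energy that member stays lower in 403, gives way in none, and the call is too close in 32; that count includes this pair.

On a further pair from this class, carry the difference in electronic energy over unchanged; eight times out of ten the difference in free energy lies within 1.0 kcal/mol of that; in 403 of the 435 ranked pairs the lower member stays the same; one reaction energy alone shifts by 17.2 kcal/mol in the median, at least double the 0.6 kcal/mol of a difference; the 1.0 kcal/mol reflects how the differences scatter, not how accurate the harmonic treatment is.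

Held against that rule, this pair's difference changes by 0.1 kcal/mol, within the rule's 1.0 kcal/mol; in electronic energy as in free energy, the lower reaction energy belongs to the isopropyl member.

How often such an estimate holds was counted on some computed cases of the class; for further cases it may hold less often.

A basis as small as def2-SVP describes oxidised sulfur poorly. On the same geometries the more reliable ωB97M-V/def2-TZVP gives electronic reaction energies of -49.4 kcal/mol for the pentafluorophenyl member and -51.3 kcal/mol for the isopropyl member.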